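Four bonds to settle in `CC(=O)/[N:1]=[C:4](\[S-])[NH+:9]1CCOCC1.[OH2:5]>>CC(=O)[NH:1][C:4](=S)[N:9]1CCOCC1.[OH2:5]`: H9-O5 and N1-H5 form, H9-N9 and O5-H5 break. I start on the left. N9 carries H9 and a positive charge. The sulfur on C4 carries the negative charge. N1 has no hydrogen and is drawn with a double bond to C4. Now the right. N1 holds the former H5, N1-C4 drops to a single bond, and the bond from C4 to sulfur rises to a double bond. N9 has given up H9 and is neutral. O5 hands over H5 and takes H9, so one water molecule goes in and one comes out. As drawn, from left to right, this step is a proton transfer step of an addition of a nitrogen nucleophile to a heterocumulene (the proton moves in the zwitterion over one relay molecule).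

The bonds are settled. Now the energy. How high is this saddle point? Which number do I call the barrier, when one saddle point can carry several? What happens to it from one kind of energy to the next? And what happens from one level to the next?

I fix my starting convention: the level is ωB97M-V/def2-TZVP//B3LYP-D3(BJ)/ma-def2-SVP (with p functions on hydrogen) in a conductor-like polarizable continuum model of water, the energies are given in electronic energy and a barrier is counted from the separated molecules, unless something else is named; the geometries were optimised in that medium too. The calculation places the saddle point at a barrier of 12.6 kcal/mol in electronic energy above the separated molecules at ωB97M-V/def2-TZVP//B3LYP-D3(BJ)/ma-def2-SVP (with p functions on hydrogen) in a conductor-like polarizable continuum model of water. That is my reference.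

I go through the kinds of energy in turn. With zero-point energy included, I have a barrier of 10.7 kcal/mol in electronic energy with zero-point energy above the separated molecules at ωB97M-V/def2-TZVP//B3LYP-D3(BJ)/ma-def2-SVP (with p functions on hydrogen) in a conductor-like polarizable continuum model of water. Enthalpy comes next, as a barrier of 9.3 kcal/mol in enthalpy above the separated molecules at ωB97M-V/def2-TZVP//B3LYP-D3(BJ)/ma-def2-SVP (with p functions on hydrogen) in a conductor-like polarizable continuum model of water.

The free energy of activation is the free energy of the saddle point minus that of the starting molecules in a chosen standard state. I take the harmonic treatment at once and find a barrier of 21.4 kcal/mol in free energy (harmonic, 1 atm) above the separated molecules at ωB97M-V/def2-TZVP//B3LYP-D3(BJ)/ma-def2-SVP (with p functions on hydrogen) in a conductor-like polarizable continuum model of water. The treatment of the low modes is the next choice, and it gives a barrier of 21.1 kcal/mol in free energy (low modes after Grimme, 1 atm) above the separated molecules at ωB97M-V/def2-TZVP//B3LYP-D3(BJ)/ma-def2-SVP (with p functions on hydrogen) in a conductor-like polarizable continuum model of water. Then the standard state. The harmonic treatment there gives a barrier of 19.5 kcal/mol in free energy (harmonic, 1 M) above the separated molecules at ωB97M-V/def2-TZVP//B3LYP-D3(BJ)/ma-def2-SVP (with p functions on hydrogen) in a conductor-like polarizable continuum model of water. With both choices made, I arrive at a barrier of 19.2 kcal/mol in free energy (low modes after Grimme, 1 M) above the separated molecules at ωB97M-V/def2-TZVP//B3LYP-D3(BJ)/ma-def2-SVP (with p functions on hydrogen) in a conductor-like polarizable continuum model of water.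

Now the level. I leave the structures alone and vary only the energy evaluation. Keeping the structures of the saddle point and of the minima on both sides as B3LYP-D3(BJ)/ma-def2-SVP (with p functions on hydrogen) gave them, the barrier in electronic energy above the separated molecules in a conductor-like polarizable continuum model of water is 8.8 kcal/mol at B3LYP-D3(BJ)/ma-def2-SVP (with p functions on hydrogen), 12.1 kcal/mol at M06-2X/def2-TZVP, 9.3 kcal/mol at PBE0-D3(BJ)/def2-TZVP, 13.4 kcal/mol at ωB97X-D/def2-TZVP and 12.6 kcal/mol at ωB97M-V/def2-TZVP.

Last, where the step leads. The step has a reaction energy that comes to -15.6 kcal/mol in electronic energy between the minima at the two ends of the path at ωB97M-V/def2-TZVP//B3LYP-D3(BJ)/ma-def2-SVP (with p functions on hydrogen) in a conductor-like polarizable continuum model of water. The geometry's own level has a reaction energy that comes to -17.3 kcal/mol in electronic energy between the minima at the two ends of the path at B3LYP-D3(BJ)/ma-def2-SVP (with p functions on hydrogen) in a conductor-like polarizable continuum model of water.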